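How far along its path does the saddle point of this step lie, and where does that put it among the other steps of its class?

Let us start at the reactant end of the path, where every bond is still as drawn on the left: `C/[N+:6]([CH2-:4])=[CH:5]/C#N.CC(C)(C)[CH:8]=[CH2:1]>>CC(C)(C)[C@H:8]1[CH2:4][N:6](C)[C@@H:5](C#N)[CH2:1]1`. As drawn, from left to right, this step is a 1,3-dipolar cycloaddition of an azomethine ylide to an alkene.

Take the left side one molecule at a time. The azomethine ylide is `C/[N+:6]([CH2-:4])=[CH:5]/C#N`. Its central atom is N6, which carries the formal positive charge and a methyl group. N6 has a single bond to C4 and a double bond to C5. C4 is a methylene end and carries the formal negative charge. C5 has one hydrogen and the cyano group. The two carbon ends of this chain therefore differ as drawn: C4 bears hydrogens alone, and C5 bears the cyano group.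

The alkene is `CC(C)(C)[CH:8]=[CH2:1]`. Its two carbons differ as well. C1 is a methylene end with two hydrogens. C8 has one hydrogen and the tert-butyl group, whose quaternary carbon stands right next to C8.

Now look at what has to change. Two bonds form in this step. C5-C1 is a new bond between the cyano-bearing end of the ylide and the methylene end of the alkene. C4-C8 is a new bond between the methylene end of the ylide and the alkene carbon with the tert-butyl group. No bond breaks, and C1-C8 and C5-N6 each drop to a single bond. No hydrogen moves either: C4 and C1 keep two each, and C5 and C8 keep one each.

The right side is `CC(C)(C)[C@H:8]1[CH2:4][N:6](C)[C@@H:5](C#N)[CH2:1]1`. Read around its ring of five atoms: C8, C4, N6, C5, C1, and back to C8. C8 bears the tert-butyl group, N6 the methyl group and C5 the cyano group, while C4 and C1 are the two methylene groups of the ring. C1 stands between C5 and C8 in the ring. The product is neutral, with no formal charge on N6 or C4, and it is drawn with a defined configuration at C8 and at C5. The transition state between these two ends has the exo shape.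

Counted from the complex of the two partners, the energies are electronic, at B3LYP-D3(BJ)/def2-SVP in the gas phase; how far a bond has come is measured by the share made of its change in Wiberg bond order from end to end of the path. The step has a barrier of 7.5 kcal/mol and a reaction energy of -46.7 kcal/mol. The saddle point in numbers: C5-C1 2.48 Å (bond order 0.25) and C4-C8 2.34 Å (bond order 0.31). At the saddle point the two forming bonds have come 29% of their way on the mean; its class, 258 steps computed alike, has a median of 27%, with eight of ten from 20% to 30%: this step lies at the upper edge of that span. Cut in two at their median reaction energy, -43.0 kcal/mol, these steps part so: the more downhill half has its saddle points at a median of 26%, the other half at 27%: in this class the two halves do not part clearly; this step is of the more downhill half. Its class beside two others computed alike, in the order of their median reaction energies; each gives that median and the median of how far the bonds have come at the saddle points: this step's own class, 258 steps: -43.0 kcal/mol, 27%; 54 steps of the kind a ring closure of an alpha-diazoimine to a 1,2,3-triazole: -22.4 kcal/mol, 20%; 409 steps of the kind a retro-hetero-Diels-Alder loss of carbon dioxide from a 3,6-dihydro-2-pyranone to a diene: -0.4 kcal/mol, 53%. On the same geometries the more reliable ωB97M-V/def2-TZVP puts this step's reaction energy about 7 kcal/mol lower than B3LYP-D3(BJ)/def2-SVP does, which would make it about -54 kcal/mol. At ωB97M-V/def2-TZVP the median reaction energy for this step's class would be about -52 kcal/mol in place of -43.0 kcal/mol.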